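The question is which bonds change in the step `C[Si](C)(C)[C:3]1=[C:7](C(F)(F)F)[N:4](C)[C:1](=[O:5])[C:2]1=O>>C[Si](C)(C)[C:3](=[C:2]=O)/[C:7](C(F)(F)F)=[N:4]/C.[C-:1]#[O+:5]`, and how high its barrier is.

As drawn, from left to right, this step is a loss of carbon monoxide from a pyrrole-2,3-dione to an imidoylketene.

N4-C1 and C1-C2 have to break, and no bond has to form between atoms that start apart. Of the five ring bonds, three remain as links of the open chain: C2-C3, C3-C7 and N4-C7. Each of these changes its order as drawn. N4-C7 rises to a double bond, C2-C3 rises to a double bond, and C3-C7 drops to a single bond. Outside the ring, C1-O5 rises to a triple bond.

The reactant `C[N:4]1[C:1](=[O:5])[C:2](=O)[C:3]([Si](C)(C)C)=[C:7]1C(F)(F)F` is a five-membered ring, and going round it one meets C1, C2, C3, C7, N4 and then C1 again. C1 and C2 are neighbouring ring carbons, and each carries a doubly bonded oxygen: O5 on C1, an unlabelled oxygen on C2. N4 lies between C1 and C7 and carries a methyl group, which gives it three bonds to carbon. C3 and C7 share the one double bond within the ring. C3 bears the trimethylsilyl group and C7 bears the trifluoromethyl group, and no ring atom carries hydrogen. C1 is bonded to N4, C2 and O5 and to nothing else, so breaking its two ring bonds takes it out of the ring with O5 attached.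

The open chain `C/[N:4]=[C:7](/[C:3](=[C:2]=O)[Si](C)(C)C)C(F)(F)F` has two new units. One is a cumulated pair of double bonds running from C3 through C2 to the oxygen, with C3 still bearing silicon and joined to C7. The other is an imine, in which N4 now bears the methyl group and C7 alone. The second product, `[C-:1]#[O+:5]`, is C1 and O5 by themselves, with a formal negative charge on C1 and a formal positive charge on O5.

In this class one molecule passes through the saddle point; level, geometries and harmonic frequencies: B3LYP-D3(BJ)/def2-SVP; an ideal gas, 298.15 K, 1 atm; barriers count from the reactant at its lowest located minimum.

Added here are the changes in zero-point energy and thermal enthalpy and the entropy term, which is minus the temperature times the change in entropy.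

A correction of -4.6 kcal/mol leads from 45.8 kcal/mol in electronic energy to 41.2 kcal/mol in free energy.

The entropy term alone comes to -2.0 kcal/mol: a single molecule keeps its translation and nearly all its rotation on the way to the saddle point.

176 reactions counted for the class: a median correction of -4.8 kcal/mol, four in five between -5.5 kcal/mol and -4.2 kcal/mol; here it lies inside that range.

What to try on a further reaction of the class: take off 4.8 kcal/mol, allow a margin of 0.7 kcal/mol; at least four cases in five stayed inside that.

What the median correction gives here, 41.0 kcal/mol, misses the computed 41.2 kcal/mol by 0.2 kcal/mol: inside the margin.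

How often such an estimate holds was counted on some computed cases of the class; for further cases it may hold less often.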